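Start with the bonds you have to make and break, and read them off the labels in this reaction: `CN[CH:4]=[O:3].C[CH:5](O)O>>CN[CH:4]([OH:3])[C:5](C)(O)O`. A class means here the same pattern of bonds that form, break or change their order, between the same elements; its members are steps of two public data sets, computed anew.

So what changes? C5-C4 forms, H5-O3 forms, C5-H5 breaks, and C4-O3 drops to a single bond. Two bonds form and one breaks, and the fourth bond keeps both its atoms.

What are the two molecules? The one on the left, `CN[CH:4]=[O:3]`, is a formamide with a methyl group on its nitrogen. C4 is its carbonyl carbon, and O3 is its carbonyl oxygen. C4 carries one hydrogen and the nitrogen, and it is joined to O3 by the double bond. The nitrogen bears the methyl group and a hydrogen of its own, and neither appears among the bonds that change.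

The other molecule, `C[CH:5](O)O`, is a geminal diol with two carbons. C5 carries a methyl group, two hydroxyl groups and H5. Which hydrogen moves, then? It is H5, the one on carbon, and it goes from C5 to O3. The hydrogens of the two hydroxyl groups stay where they are drawn.

Does any atom carry a formal charge? None does, on either side of the arrow.

What do the reacting atoms look like at the saddle point? There they form a ring of four atoms: C4, O3, H5 and C5.

And what is new in the product, `CN[CH:4]([OH:3])[C:5](C)(O)O`? Two molecules have become one, through the carbon-carbon bond C5-C4. C4 now bears a hydroxyl group made of O3 and the former H5, along with its hydrogen and the nitrogen. C5 now bears C4 in the place of H5.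

Electronic energies in the gas phase, barriers from the separated molecules; both levels on geometries from B3LYP-D3(BJ)/def2-SVP. Between M06-2X/def2-TZVP and ωB97M-V/def2-TZVP this step's barrier moves by +0.2 kcal/mol: from 77.5 kcal/mol to 77.7 kcal/mol. For that change the class's median is +0.6 kcal/mol over 89 steps computed alike; eight of ten lie between -0.9 kcal/mol and +1.2 kcal/mol; this step lies inside that span. For a next step of this class computed alike: add the class's median to the barrier at M06-2X/def2-TZVP and allow for 1.5 kcal/mol: in eight of ten or more of these steps the sum lay that near the barrier at ωB97M-V/def2-TZVP. On this step itself 77.5 kcal/mol with the median added gives 78.1 kcal/mol, 0.4 kcal/mol from the 77.7 kcal/mol at ωB97M-V/def2-TZVP: within that allowance; with nothing added the two barriers lie 0.2 kcal/mol apart; this step is itself among the 89 steps counted.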